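The first thought on seeing the structures goes to the pyridine ring of `n1cnc2c(c1N)c(nn2[C@H]1C[C@H](O)C1)O[c:2]1ncc[c:5]([cH:1]1)[O:7][C:6](C)(C)[CH:4]=[CH2:9]>>C1N=[C:2](Oc2nn(c3c2c(N)ncn3)[C@H]2C[C@H](O)C2)[C@@H:1]([C:5](C=1)=[O:7])[CH2:9][CH:4]=[C:6](C)C`. As drawn, the step is the Claisen rearrangement of an allyl aryl ether. In the reactant O7 links ring carbon C5 to C6, which carries two methyl groups and the vinyl carbons C4 and C9. Ring carbon C1 lies between C5 and C2, and C2 bears the aryloxy group. In the product C9 is bonded to C1, O7 is a carbonyl oxygen on C5, C6 is doubly bonded to C4, and C9-C4 has dropped to a single bond. As drawn, C9-C1 forms and C6-O7 breaks.

The forecaster reasoned that giving up the intact pyridine ring would make the step uphill and the barrier high. Two features should act against that. The forecaster thought that the two methyl groups would make C6-O7 a weak tertiary allylic bond because C6 could carry positive charge at the transition state. The forecaster argued that the pull of the pyridine ring and its aryloxy group would make O7 a better leaving fragment. C1 was thought to be a somewhat weaker nucleophile. The forecaster judged that the bond weakening should win. The forecaster reasoned that nothing in the gas phase would stabilise a polar transition state. For the geometry, the forecaster pictured a loose transition state with bond breaking ahead of bond making. The forecaster expected the tertiary centre to amplify this and C6-O7 to be strongly stretched. C9-C1 should remain long because the ring carbon would engage reluctantly.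

OrbMol v2 (a neural network potential) provided coordinates and energies. Barriers count from the path's first minimum, as gas-phase electronic energy. This step carries a 7.2 kcal/mol reaction energy, from start to end of the path. For the climb itself the computation shows a barrier of 33.5 kcal/mol. The blind forecast of 31.0 kcal/mol for the barrier was 2.5 kcal/mol too low. The barrier is that of a single initial conformer.

Now the geometry of the saddle point. Bond orders are Wiberg values, computed with GFN2-xTB. The two drawn bonds show C9-C1 with a bond order of 0.30 at the saddle point and C6-O7 with a bond order of 0.25. At the ring and its oxygen the computed values are C5-C1 with a bond order of 1.21, C2-C1 with a bond order of 1.22 and O7-C5 with a bond order of 1.46. Across C6, C4 and C9 the structure has C4-C6 with a bond order of 1.39 and C9-C4 with a bond order of 1.51.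

The carbon-oxygen bond comes next, with a C6-O7 separation of 1.46 Å in the path's first minimum set beside C6-O7 of length 2.16 Å in the transition structure. The guess of 2.30 Å for C6-O7 turned out 0.14 Å too long. On the carbon-carbon side, the optimised structures give C9-C1 of length 1.57 Å at the product end of the path and a C9-C1 distance of 2.23 Å at the saddle point. The forecast of 2.45 Å for C9-C1 turned out 0.22 Å too long. The potential was built to copy ωB97M-V in def2-TZVPD. The energy of the saddle point was lowered by three tenths of a kcal/mol, to agree with DFT on steps of this kind.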